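Start with what the forecaster could see, and what it could not. It saw the two structures, `N[C:1](=O)[NH:6]O[CH:2]=[O:8]` and `N[C:1](=O)[O:8][CH:2]1O[NH:6]1`, the list of bonds that change, and the method to be used. It saw no number.

What do the drawn structures tell you? C1 is the carbamoyl carbon, bonded to N6. N6 is bonded to an oxygen, and that oxygen carries the formyl carbon C2 with its carbonyl oxygen O8. In the product N6-C2 forms. That bond closes a ring of three atoms made of C2, the linking oxygen and N6. N6-C1 breaks, and C1-O8 forms. C2-O8 drops to a single bond. The four reacting atoms C1, N6, C2 and O8 form a ring of four at the transition state.

How did the forecaster get from there to a barrier? The forecaster reasoned that N6 and O8 should both be weak nucleophiles. It reasoned that C1 should be only weakly electrophilic. The forecaster thought that the angles in the ring of four would be pinched, and that all the bond changes would have to happen in a single step. From this the forecaster expected a costly step.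

And the look of the transition state? The forecaster reasoned that a product with a small ring of adjacent heteroatoms should lie above the reactant. The saddle point should then look like the product, it reasoned. It expected the breaking bond at N6 to be largely gone, and it expected the new bond from N6 to the formyl carbon to be fairly developed yet still long.

Now to the calculation, geometry first. At the saddle point the calculation gives lengths of 1.44 Å for N6-C2 and 1.93 Å for C1-O8 and 1.91 Å for N6-C1 at the transition state. For reference, the calculation gives an N6-C1 distance of 1.42 Å at the reactant end of the path, and it gives an N6-C2 distance of 1.42 Å at the product end of the path.

How far has each bond come? One convention is needed here: by bond order is meant the Wiberg bond order in the IAO basis, by charge the IAO charge, at B3LYP-D3(BJ)/def2-SVP. By that count, N6-C2 has made 90% of its change in bond order at the transition state, and N6-C1 has made 62% of its change in bond order. For the third bond, C1-O8 has made 37% of its change in bond order. As for the motion over the top, C1-O8 makes up 56% of the stretching of the three forming and breaking bonds in the imaginary mode, and N6-C2 makes up 1% of the stretching of the three forming and breaking bonds in the imaginary mode.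

How high is the climb? A word on the energies: energies are given in electronic energy at ωB97M-V/def2-TZVP//B3LYP-D3(BJ)/def2-SVP in the gas phase, unless something else is named, and a barrier is counted from the minimum at the reactant end of the path. The calculation gives a barrier of 65.5 kcal/mol in electronic energy above the minimum at the reactant end of the path at ωB97M-V/def2-TZVP//B3LYP-D3(BJ)/def2-SVP in the gas phase.

Take the guesses one at a time. On the height: the blind forecast of 55.0 kcal/mol for the barrier in electronic energy above the minimum at the reactant end of the path at ωB97M-V/def2-TZVP//B3LYP-D3(BJ)/def2-SVP in the gas phase came out 10.5 kcal/mol too low. On where the saddle point lies: the blind forecast that the transition state would be late holds: the saddle point is late. On the breaking bond: the blind forecast of 2.00 Å for N6-C1 at the transition state came out 0.09 Å too long, which counts as a hit. On the ring-closing bond: the forecast of 1.90 Å for N6-C2 came out 0.46 Å too long.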